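`C[C:5](=[S:7])[O:9][c:8]1cccc(-c2ccncc2)c1`

At the ring carbon C8, one bond has to form and one has to break: C8-S7 forms and C8-O9 breaks. The change as drawn is `C[C:5](=[S:7])[O:9][c:8]1cccc(-c2ccncc2)c1>>C[C:5]([S:7][c:8]1cccc(-c2ccncc2)c1)=[O:9]`. The step drawn here, read from left to right, is a 1,3 shift of an aryl group from oxygen to sulfur in O-aryl thiono compounds.

Read the left side with care. C5 carries a methyl group, a double bond to S7 and a single bond to O9, and O9 joins C5 to the benzene ring at C8. On the right side that link to C8 runs through S7. C8 is bonded to O9 on the left and to S7 on the right, and to two ring carbons on both sides. At C5 the drawing changes too: O9-C5 rises to a double bond and C5-S7 drops to a single bond. Sulfur takes the place of oxygen on the ring, and oxygen takes the place of sulfur in the double bond to C5. S7 and O9 are both bonded to C5, so the aryl group moves between two neighbours of one carbon. The methyl group stays on C5 on both sides. The benzene ring also bears a pyridine ring, at the position meta to C8, and that part of the molecule is drawn alike on both sides. Both sides hold the same atoms, so nothing enters or leaves.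

Anyone planning this step wants two things from the calculation: the place of the top of the climb and its height. In what comes next, the level is B3LYP-D3(BJ)/def2-SVP in the gas phase, the energies are given in electronic energy and a barrier is counted from the minimum at the reactant end of the path, unless something else is named. By bond order is meant the Wiberg bond order in the IAO basis, by charge the IAO charge.

The atoms to watch along the way are C8, S7 and O9. The point at 2% of the stretch of the path in which the bonds change has an electronic energy at B3LYP-D3(BJ)/def2-SVP in the gas phase of 16.1 kcal/mol above the minimum at the reactant end of the path, with 2.59 Å for C8-S7 (bond order 0.06), 1.46 Å for C8-O9 (0.90).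

Where does the transition state lie? The transition state is reached at 48% of the stretch of the path in which the bonds change. How high is that top? The step carries a barrier that comes to 41.5 kcal/mol above the minimum at the reactant end of the path, in electronic energy at B3LYP-D3(BJ)/def2-SVP in the gas phase. A second calculation on the same structures arrives at a barrier that comes to 43.6 kcal/mol above the minimum at the reactant end of the path, in electronic energy at ωB97M-V/def2-TZVP//B3LYP-D3(BJ)/def2-SVP in the gas phase.

How far have the bond changes come at the transition state? Judged by how far the bond changes have come at the transition state, 53% on average (under 40% early, over 60% late), the transition state is central; the per cent of the stretch says where it lies on the way, which is another measure. Along the path the bonds change in one stage.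

Past the top, the bonds to read again are C8-S7 and C8-O9. The point at 75% of the stretch of the path in which the bonds change has an electronic energy at B3LYP-D3(BJ)/def2-SVP in the gas phase of 29.6 kcal/mol above the minimum at the reactant end of the path, with 2.12 Å for C8-S7 (bond order 0.86), 2.11 Å for C8-O9 (0.12). The path goes on beyond the point at 75% of that stretch: the energy there is still 41.2 kcal/mol above the minimum at the product end of the path. Overall the step comes with a -11.6 kcal/mol reaction energy between the minima at the two ends of the path, in electronic energy at B3LYP-D3(BJ)/def2-SVP in the gas phase.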